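`C[C:5](=[O:1])[SiH2:3]c1ccco1`

Notes on this one, starting with the reacting atoms and their neighbours. C5 is a carbonyl carbon: it carries a methyl group, a double bond to O1 and a single bond to Si3. O1 is terminal, bonded to C5 alone. Si3 carries two hydrogens, C5 and a furan ring. That ring has five atoms, four carbons and one oxygen, and it is joined to silicon through the carbon next to the ring oxygen. No atom bears a formal charge on either side. Both sides, with labels: `C[C:5](=[O:1])[SiH2:3]c1ccco1>>C[C:5][O:1][SiH2:3]c1ccco1`. As drawn, from left to right, this step is a 1,2-shift of silicon from carbon to oxygen in an acylsilane.

Now the bookkeeping, straight from the drawings. Three bonds change, all of them among C5, O1 and Si3. Si3-C5 breaks. Si3-O1 forms. C5-O1 drops to a single bond. The methyl group stays on C5, and silicon keeps its two hydrogens and its furan ring. The ring is drawn identically on both sides, and no hydrogen changes place. Reactant and product are isomers.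

What is new in `C[C:5][O:1][SiH2:3]c1ccco1`: O1 now bridges C5 and Si3, with a single bond to each. Si3 still has four bonds, with O1 in the place C5 held. C5 bears the methyl group and O1 and nothing else, which leaves it with two bonds and no hydrogen, a carbene carbon as drawn.

Electronic energies in the gas phase, barriers from the reactant at its lowest located minimum; both levels on geometries from B3LYP-D3(BJ)/def2-SVP. The barrier of this step: 28.1 kcal/mol at M06-2X/def2-TZVP; 28.0 kcal/mol at ωB97M-V/def2-TZVP; the move, -0.1 kcal/mol. For that change the class's median is -0.2 kcal/mol over 77 steps computed alike; eight of ten lie between -0.4 kcal/mol and 0.0 kcal/mol; this step lies inside that span. The class's median move, -0.2 kcal/mol, is small: what counts on a next step of this class computed alike is the allowance: the barrier at M06-2X/def2-TZVP with the median added came within 0.2 kcal/mol of the barrier at ωB97M-V/def2-TZVP in eight of ten or more of these steps. For this step the sum is 27.9 kcal/mol and the barrier at ωB97M-V/def2-TZVP 28.0 kcal/mol: 0.1 kcal/mol apart, within the allowance; with nothing added the two barriers lie 0.1 kcal/mol apart; this step is itself among the 77 steps counted.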